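Note to self, on this step: `COC[C:4]1=[CH:3][C@@H:2]2O[C@H:5]1[CH:6]=[CH:1]2>>COC[c:4]1[cH:3][cH:2]o[cH:5]1.[CH:1]#[CH:6]`. Bonds to account for: C2-C1 breaks and C5-C6 breaks. Every pair of atoms bonded in the products is already bonded in the reactant, so no new bond appears. The rest is changes of order: C2-C3 rises to a double bond, C4-C5 rises to a double bond, C6-C1 rises to a triple bond, and C3-C4 drops to a single bond. As drawn, from left to right, this step is a retro-Diels-Alder loss of an alkyne from a 7-oxanorbornadiene to a furan.

Now the atoms, one at a time. The reactant, `COC[C:4]1=[CH:3][C@H:2]2[CH:1]=[CH:6][C@@H:5]1O2`, is a single bicycle. C2 and C5 are its two ring-junction carbons, and three links run between them: the oxygen alone, the C3-C4 double bond and the C6-C1 double bond. Going round the six-membered carbon ring C1, C2, C3, C4, C5, C6, all six of its bonds change in this one step, which is a handy check on the bookkeeping. The five-membered ring made of the oxygen, C2, C3, C4 and C5 stays intact and becomes the furan, `COC[c:4]1[cH:3][cH:2]o[cH:5]1`. C1 and C6 leave as the alkyne, `[CH:1]#[CH:6]`. So one molecule goes to two. The oxygen keeps both of its carbon neighbours, C2 and C5, on both sides of the arrow. No hydrogen moves: C1, C2, C3, C5 and C6 each carry one hydrogen in the reactant and still carry it in the products. No atom has a formal charge on either side.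

What the step bears: there is one substituent, the methoxymethyl group on C4, a methylene joined to C4, then an oxygen, then a methyl. It stands on a carbon of the ring that is kept, and on neither end of a breaking bond. C5 is bonded directly to C4, whereas C2 reaches C4 through C3. C1 and C6 bear hydrogen and nothing else, and so does C3. So, as drawn, C2-C1 and C5-C6 are two different bonds, told apart by that group alone. In the furan the group is still on C4, with C3 and C5 as ring neighbours.

How far a bond has come means the share that it has made of its change in Wiberg bond order between the path's two ends; energies are electronic, at B3LYP-D3(BJ)/def2-SVP, in the gas phase, counted from the minimum at the reactant end of the path. This step's barrier is 37.1 kcal/mol and its reaction energy +9.0 kcal/mol. At the saddle point C2-C1 measures 2.19 Å (bond order 0.38) and C5-C6 measures 2.13 Å (bond order 0.40). There the two breaking bonds have come 60% of their way on the mean; in its class, 90 steps computed alike, the median is 60% and eight of ten lie between 59% and 62%: this step lies at that median. Cut in two at their median reaction energy, +11.2 kcal/mol, these steps stand so: the less uphill half has its saddle points at a median of 60%, the other half at 61%: within a point of each other: in this class the two halves do not part; this step is of the less uphill half. Three classes, computed alike and ordered by their median reaction energies, each with that median and, behind it, the median of how far the bonds have come at its saddle points: a loss of carbon dioxide from a dioxazolone to an isocyanate (the Lossen type), 65 steps: -46.0 kcal/mol, 45%; a transfer of two hydrogens from formic acid to an imine, drawn as one step, 37 steps: -17.3 kcal/mol, 50%; this step's class, 90 steps: +11.2 kcal/mol, 60%. On a next step of this step's class allow for 2 points to either side of the class's median: eight of ten or more of its steps lie within that.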